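Student: What does the transition state look like when `C[S-:5]` meets `C#C[CH2:8][Br:3]`, and how high is the barrier?

Tutor: Let us begin as somebody would who has only the drawings. The forecaster thought at once of a substitution at a saturated carbon. It pictured the sulfur anion coming in at the methylene carbon from the side opposite the bromine. The forecaster reasoned that a soft, polarizable nucleophile and a soft, good leaving group make a well-matched pair, so that the climb should be an easy one. The neighbouring triple bond was expected to help further by overlapping with the orbital that develops on the methylene carbon. The forecaster also thought that a polar medium steadies the anion at the start and so should take back some of that ease. For the geometry, the forecaster argued that sulfur and bromine bond to carbon with comparable ability, so that both partial bonds should stand at similar stretches. It reasoned that the release of free energy might push the saddle point toward the reactant side, but it concluded that the transition state would be central.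

Now to the calculation, and names come before anything else: partner A is `C[S-:5]`, which bears S5, and partner B is `C#C[CH2:8][Br:3]`, which bears Br3 and C8. The drawings say that S5-C8 forms and that C8-Br3 breaks, and along the path the bonds change in one stage.

Take the geometry of the saddle point, starting with the new bond. The optimised structure has S5-C8 measuring 2.87 Å at the transition state, against S5-C8 measuring 1.84 Å at the product end of the path. On that distance, the blind forecast of 2.45 Å for S5-C8 at the transition state was 0.42 Å too short. The bond to the leaving group starts as C8-Br3 measuring 2.01 Å at the reactant end of the path, and the saddle point shows C8-Br3 measuring 2.31 Å at the transition state. The forecast of 2.40 Å for C8-Br3 was 0.09 Å too long, which counts as a hit.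

How far have the two bonds come in electronic terms? A convention is needed here: charges are IAO charges and bond orders are Wiberg bond orders in the IAO basis, at B3LYP-D3(BJ)/ma-def2-SVP (with p functions on hydrogen). By that measure S5-C8 has covered 23% of the way to its product bond order at the transition state, and C8-Br3 has covered 37% of the way to its product bond order. The calculation also finds that on average the two forming and breaking bonds stand at 30% of their change in bond order. As to where the saddle point lies along the path, the blind forecast that the transition state would be central does not hold: the transition state is early.

The charges can be followed over the same stretch. Sulfur goes from a charge of -0.90 e on S5 at the reactant end of the path to a charge of -0.65 e on S5 at the transition state. Bromine goes from a charge of -0.11 e on Br3 at the reactant end of the path to a charge of -0.45 e on Br3 at the transition state.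

That leaves your second question, the height of the barrier, and energies need their own convention: what follows is free energy (harmonic, 1 M) at ωB97M-V/def2-TZVP on geometries from B3LYP-D3(BJ)/ma-def2-SVP (with p functions on hydrogen) in a conductor-like polarizable continuum model of acetonitrile wherever nothing else is named, with each barrier counted from the complex of the two partners; the geometries were optimised in that medium too. One may ask what each molecule pays to reach its shape at the saddle point, and the answer is that the 0.1 kcal/mol of electronic energy to distort partner A, the 7.8 kcal/mol of electronic energy to distort partner B and the electronic interaction energy of -7.1 kcal/mol between them add up to the barrier of 0.8 kcal/mol in electronic energy above the separated molecules at B3LYP-D3(BJ)/ma-def2-SVP (with p functions on hydrogen) in a conductor-like polarizable continuum model of acetonitrile. The medium matters as well, for going from the gas phase to a conductor-like polarizable continuum model of acetonitrile at B3LYP-D3(BJ)/ma-def2-SVP (with p functions on hydrogen), both on the geometries optimised in a conductor-like polarizable continuum model of acetonitrile, in electronic energy, raises the barrier, counted from the separated molecules, by 19.7 kcal/mol. The product side of the path lies at a reaction energy in free energy (harmonic, 1 M) between the minima at the two ends of the path at ωB97M-V/def2-TZVP//B3LYP-D3(BJ)/ma-def2-SVP (with p functions on hydrogen) in a conductor-like polarizable continuum model of acetonitrile that comes to -39.6 kcal/mol. For the climb itself the computed result is a barrier in free energy (harmonic, 1 M) above the complex of the two partners at ωB97M-V/def2-TZVP//B3LYP-D3(BJ)/ma-def2-SVP (with p functions on hydrogen) in a conductor-like polarizable continuum model of acetonitrile that comes to 11.6 kcal/mol. Set beside it, the blind forecast of 13.0 kcal/mol for the barrier in free energy (harmonic, 1 M) above the complex of the two partners at ωB97M-V/def2-TZVP//B3LYP-D3(BJ)/ma-def2-SVP (with p functions on hydrogen) in a conductor-like polarizable continuum model of acetonitrile was 1.4 kcal/mol too high, which counts as a hit.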